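Notes to self on one swapped group, read from the drawing first. The ring alkene `CC(C)[C:5]1=[CH:2]CCC1` has an isopropyl group on C5, and C2, the other alkene carbon, carries only its hydrogen. In `CCO[C:5]1=[CH:2]CCC1` an ethoxy group stands on C5 in the same place, attached through its oxygen. The partner `C=[NH+][CH2-]` stays the same in both members. Drawn out for the isopropyl member, the reaction is `[CH2:1]=[NH+:3][CH2-:6].CC(C)[C:5]1=[CH:2]CCC1>>CC(C)[C@@:5]12CCC[C@@H:2]1[CH2:6][NH:3][CH2:1]2`. C1-C5 and C6-C2 form, C5-C2 and C1-N3 drop to single bonds, and the two new bonds close a ring of five atoms: C1, N3, C6, C2 and C5. The swapped group sits directly on a reacting atom, C5.

The forecaster reasoned that the isopropyl group would put a branched carbon directly against the incoming C1. Ethoxy should carry only an oxygen at that point, with its chain able to rotate away. The forecaster mistook the transition state, which is neutral overall, for a cationic one, and thought that the ether oxygen would stabilise it through charge transfer and contact with the positive nitrogen. Isopropyl would offer no such contact. Conjugation in the enol ether should trim that advantage, but it would not overturn it. The forecaster concluded that the ethoxy member would have the lower barrier and would lie below the isopropyl member by a definite gap.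

First the convention: energies are given in electronic energy at ωB97M-V/def2-TZVP//B3LYP-D3(BJ)/def2-SVP in the gas phase and a barrier is counted from the separated molecules, unless something else is named. The blind forecast that the ethoxy member would have the lower barrier does not hold: the barrier in electronic energy above the separated molecules at ωB97M-V/def2-TZVP//B3LYP-D3(BJ)/def2-SVP in the gas phase for the ethoxy member, 9.5 kcal/mol, is higher than that for the isopropyl member, 3.9 kcal/mol. As for the size, the blind forecast of 3.0 kcal/mol for the gap by which the ethoxy member would lie below the other, both barriers taken in electronic energy above the separated molecules at ωB97M-V/def2-TZVP//B3LYP-D3(BJ)/def2-SVP in the gas phase, came out 8.6 kcal/mol too large. In the calculation, the barrier in electronic energy above the separated molecules at ωB97M-V/def2-TZVP//B3LYP-D3(BJ)/def2-SVP in the gas phase of the isopropyl member lies 5.6 kcal/mol below that of the ethoxy member. For comparison, the barrier in electronic energy above the separated molecules at B3LYP-D3(BJ)/def2-SVP in the gas phase for the ethoxy member, 6.9 kcal/mol, is higher than that for the isopropyl member, 1.1 kcal/mol.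

Now the two transition states, and the bond orders are of Wiberg's kind, in the IAO basis and the charges are IAO charges, at B3LYP-D3(BJ)/def2-SVP. Start with the bond into the carbon that carries the group. C1-C5 has covered 23% of the way to its product bond order at the transition state of the isopropyl member, and C1-C5 has covered 28% of the way to its product bond order at the transition state of the ethoxy member.

How do the two new bonds compare inside each member? At the transition state of the isopropyl member, C6-C2 and C1-C5 are about equally far along. C6-C2 and C1-C5 are about equally far along at the transition state of the ethoxy member. The two members are about the same in the share of its change in bond order that C6-C2 has made, the charge on C1 and the charge on C6, all at the transition state. On position along the path, the transition state is early in both members. At the end of the step, the reaction energy in electronic energy between the separate, relaxed molecules of the two sides at ωB97M-V/def2-TZVP//B3LYP-D3(BJ)/def2-SVP in the gas phase for the isopropyl member, -71.9 kcal/mol, is lower than that for the ethoxy member, -70.2 kcal/mol.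

That leaves the two alkene carbons. At C5 itself, the charge on C5 at the transition state of the isopropyl member, -0.03 e, is more negative than that at the transition state of the ethoxy member, 0.17 e. At its neighbour, the charge on C2 at the transition state of the isopropyl member, -0.17 e, is more positive than that at the transition state of the ethoxy member, -0.24 e.

Does the charge on C2 at the transition state go along with the barrier in this pair?

In this pair the lower barrier in electronic energy above the separated molecules at ωB97M-V/def2-TZVP//B3LYP-D3(BJ)/def2-SVP in the gas phase goes with the less negative charge on C2 at the transition state.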